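In `C[CH:2]1[NH:9][C:3](=O)[C:8]1(C)N` the four ring atoms are C2, N9, C3 and C8. C2 bears a methyl group and a hydrogen. C8 bears a methyl group and an amino group. C3 is the carbonyl carbon, joined to N9 on one side and to C8 on the other, and N9 keeps its hydrogen.

Which bonds must change to reach `C/[CH:2]=[C:8](\C)N` and `O=[C:3]=[NH:9]`? The ring is cut across. C8-C3 breaks and C2-N9 breaks. C8-C2 rises to a double bond in the amino alkene, and N9-C3 rises to a double bond in the fragment that carries the oxygen away. Both methyl groups and the amino group stay where they were.

What does the saddle point look like? There the reacting atoms form a ring of four atoms. Its geometry, and those of the minima on both sides, were optimised at B3LYP-D3(BJ)/def2-SVP in the gas phase; each of the other levels is a single point on those structures.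

How high is the barrier, and how does the number depend on the level at which it is evaluated? A convention comes before any energy: energies are given in electronic energy at B3LYP-D3(BJ)/def2-SVP in the gas phase, unless something else is named, and a barrier is counted from the minimum at the reactant end of the path.

For the ring cleavage the calculation finds that, keeping the structures of the saddle point and of the minima on both sides as B3LYP-D3(BJ)/def2-SVP gave them, the barrier in electronic energy above the minimum at the reactant end of the path in the gas phase is 49.0 kcal/mol at B3LYP-D3(BJ)/def2-SVP, 49.6 kcal/mol at B3LYP/def2-SVP, 52.7 kcal/mol at M06-2X/def2-TZVP and 52.6 kcal/mol at ωB97M-V/def2-TZVP.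

What separates the two ends of the path? The geometry's own level gives a 6.4 kcal/mol reaction energy in electronic energy between the minima at the two ends of the path at B3LYP-D3(BJ)/def2-SVP in the gas phase. With the dispersion term left out, the result is a 4.6 kcal/mol reaction energy in electronic energy between the minima at the two ends of the path at B3LYP/def2-SVP//B3LYP-D3(BJ)/def2-SVP in the gas phase. The next level yields a 5.6 kcal/mol reaction energy in electronic energy between the minima at the two ends of the path at M06-2X/def2-TZVP//B3LYP-D3(BJ)/def2-SVP in the gas phase. The remaining level returns an 8.0 kcal/mol reaction energy in electronic energy between the minima at the two ends of the path at ωB97M-V/def2-TZVP//B3LYP-D3(BJ)/def2-SVP in the gas phase.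

What does the dispersion term do to the barrier? Here, at B3LYP-D3(BJ)/def2-SVP, in electronic energy, the D3(BJ) dispersion term moves the barrier, counted from the minimum at the reactant end of the path, by 0.6 kcal/mol, which counts as about the same.

How does each of the two remaining levels stand against the geometry's own? For this saddle point, going from B3LYP-D3(BJ)/def2-SVP to M06-2X/def2-TZVP//B3LYP-D3(BJ)/def2-SVP, in electronic energy in the gas phase, raises the barrier, counted from the minimum at the reactant end of the path, by 3.7 kcal/mol.

Likewise, going from B3LYP-D3(BJ)/def2-SVP to ωB97M-V/def2-TZVP//B3LYP-D3(BJ)/def2-SVP, in electronic energy in the gas phase, raises the barrier, counted from the minimum at the reactant end of the path, by 3.6 kcal/mol.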